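What barrier does this step have, and how long are its two changing bonds at the saddle point?

Let us take that slowly. Begin with what a forecaster could see: the structures, the bonds that change, the level and the medium, and no number of the calculation. The reaction as drawn is `c1(ccc(C#N)cc1)N(n1cnnc1)Cc1cc[c:4]([O-:7])c(c1)C(F)(F)F.C[CH2:2][Br:8]>>c1(C#N)ccc(cc1)N(Cc1cc[c:4](c(C(F)(F)F)c1)[O:7][CH2:2]C)n1cnnc1.[Br-:8]`. The step is a halide displacement at carbon by an aryloxide.

Read the drawing with care. In the substrate, O7 carries the negative charge and sits on the ring carbon C4. A trifluoromethyl group stands on the ring carbon next to C4. Further round the ring, a methylene group links to a nitrogen that bears a cyano-substituted benzene ring and a triazole ring. In the bromoethane, C2 carries Br8 and a methyl group. The drawn structures show that O7-C2 forms and C2-Br8 breaks. In the product O7 is bonded to both C4 and C2, and Br8 stands alone as bromide.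

Now the forecast. The forecaster reasoned that O7 would attack C2 from the side opposite the bromine. It reasoned that the negative charge on O7 would spread into the ring. The forecaster argued that the trifluoromethyl group should withdraw further density, and that the oxygen should be a weak nucleophile for a bare anion. It expected the electronic energy of the transition state to lie above the separated partners, since the oxygen anion would gain little from ion-dipole attraction. Joining two molecules into one should add a further cost in free energy. It expected C2-Br8 to be stretched and O7-C2 to be partly formed at the transition state.

Now for the calculation. The source of both geometries and energies is a neural network potential named OrbMol v2. For the energies, barriers start from the separated molecules, as gas-phase free energy (low modes after Grimme, 298 K, 1 atm), save where noted.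

How high is the step, then? For this displacement the calculation shows a barrier that comes to 21.2 kcal/mol. The blind guess of 15.0 kcal/mol for the barrier was 6.2 kcal/mol too low. Comparing the two sides of the reaction, the computation yields a reaction energy of 7.7 kcal/mol between the separated, relaxed molecules of both sides. The path was traced from one starting conformer.

Next, the bonds at the saddle point. Here, GFN2-xTB provided both the charges and the Wiberg bond orders. The computed structure shows a bond order of 0.31 for O7-C2 in the transition structure and a bond order of 0.53 for C2-Br8. The bond from the ring to the oxygen appears with a bond order of 1.40 for C4-O7.

That leaves the lengths. The bond to bromine shows C2-Br8 of length 1.98 Å at the start of the path and a C2-Br8 distance of 2.46 Å in the transition structure. The guess of 2.36 Å for C2-Br8 came out 0.10 Å too short. The carbon-oxygen bond shows an O7-C2 length of 1.44 Å at the product end and an O7-C2 distance of 2.03 Å at the saddle point. The guess of 2.00 Å for O7-C2 proved 0.03 Å too short. The potential mimics ωB97M-V in def2-TZVPD. In a polar solvent, which stabilises the halide ion, such an alkylation as a rule runs downhill; the uphill reaction energy holds for the gas phase.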